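`Fc1ccc([N:6]=[N+:9]=[N-:1])cc1.N#C[C:3](C#N)=[CH2:2]`

Two cyano groups sit on C3 of the alkene `[CH2:2]=[C:3](C#N)C#N`, and C2 next to it is a bare methylene end. In `[N-:1]=[N+:9]=[N:6]c1ccc(F)cc1` the azide chain runs N6, N9, N1, with the fluorophenyl group on N6 and formal charges on N9 and N1. Drawn as a whole, the step is `Fc1ccc([N:6]=[N+:9]=[N-:1])cc1.N#C[C:3](C#N)=[CH2:2]>>N#C[C:3]1(C#N)[N:1]=[N:9][N:6](c2ccc(F)cc2)[CH2:2]1`. The step drawn here, read from left to right, is a 1,3-dipolar cycloaddition of an azide to an alkene. Two bonds form, N6-C2 and N1-C3, and C2-C3 and N6-N9 each drop to a single bond. The product `N#CC1(C#N)CN(c2ccc(F)cc2)N=N1` carries a five-membered ring.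

The forecaster reasoned that the two cyano groups would pull electron density out of the carbon-carbon double bond, which would lower the barrier. The barrier should then sit below those of unactivated alkenes. The forecaster argued that conjugation of the fluorophenyl ring with the azide would be partly lost, and that this would add to the cost. On the reaction energy, the forecaster expected a step that runs downhill. It reasoned that the azide would give up stabilisation and that the new nitrogen-nitrogen single bond in the ring would be weak.

How high is the climb? Unless the sentence names something else, read every energy as electronic energy at ωB97M-V/def2-TZVP on geometries from B3LYP-D3(BJ)/def2-SVP in the gas phase and every barrier as measured from the separated molecules. The calculation gives a barrier of 15.3 kcal/mol in electronic energy above the separated molecules at ωB97M-V/def2-TZVP//B3LYP-D3(BJ)/def2-SVP in the gas phase. As to this climb, the blind forecast of 15.0 kcal/mol for the barrier in electronic energy above the separated molecules at ωB97M-V/def2-TZVP//B3LYP-D3(BJ)/def2-SVP in the gas phase came out 0.3 kcal/mol too low, which counts as a hit.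

One saddle point can be quoted in several kinds of energy, and each kind has its own figure. Next in line stands a barrier of 16.1 kcal/mol in electronic energy with zero-point energy above the separated molecules at ωB97M-V/def2-TZVP//B3LYP-D3(BJ)/def2-SVP in the gas phase. Then comes a barrier of 15.8 kcal/mol in enthalpy above the separated molecules at ωB97M-V/def2-TZVP//B3LYP-D3(BJ)/def2-SVP in the gas phase. The climb next comes out as a barrier of 27.9 kcal/mol in free energy (harmonic, 1 atm) above the separated molecules at ωB97M-V/def2-TZVP//B3LYP-D3(BJ)/def2-SVP in the gas phase.

The treatment of low modes after Grimme places the entropy of each vibration between that of a harmonic oscillator and that of a free rotor, the softer the vibration the closer to the rotor, and it leaves zero-point energy and enthalpy harmonic. That treatment yields a barrier of 29.2 kcal/mol in free energy (low modes after Grimme, 1 atm) above the separated molecules at ωB97M-V/def2-TZVP//B3LYP-D3(BJ)/def2-SVP in the gas phase. A change of standard state leads to a barrier of 26.0 kcal/mol in free energy (harmonic, 1 M) above the separated molecules at ωB97M-V/def2-TZVP//B3LYP-D3(BJ)/def2-SVP in the gas phase. With the low modes treated after Grimme, the same change leads to a barrier of 27.3 kcal/mol in free energy (low modes after Grimme, 1 M) above the separated molecules at ωB97M-V/def2-TZVP//B3LYP-D3(BJ)/def2-SVP in the gas phase.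

The structures can also stay as they are while the method of the energy changes. Keeping the structures of the saddle point and of the minima on both sides as B3LYP-D3(BJ)/def2-SVP gave them, the barrier in electronic energy above the separated molecules in the gas phase is 10.7 kcal/mol at B3LYP-D3(BJ)/def2-SVP, 10.0 kcal/mol at B3LYP-D3(BJ)/6-31G(d), 12.5 kcal/mol at PBE0-D3(BJ)/def2-TZVP, 17.2 kcal/mol at ωB97X-D/def2-TZVP and 15.3 kcal/mol at ωB97M-V/def2-TZVP. Taken one at a time, set against B3LYP-D3(BJ)/def2-SVP, B3LYP-D3(BJ)/6-31G(d)//B3LYP-D3(BJ)/def2-SVP moves the barrier, counted from the separated molecules, by 0.7 kcal/mol: the two values count as about the same; both barriers are in electronic energy in the gas phase. Next, set against B3LYP-D3(BJ)/def2-SVP, PBE0-D3(BJ)/def2-TZVP//B3LYP-D3(BJ)/def2-SVP raises the barrier, counted from the separated molecules, by 1.8 kcal/mol; both barriers are in electronic energy in the gas phase. Finally, set against B3LYP-D3(BJ)/def2-SVP, ωB97X-D/def2-TZVP//B3LYP-D3(BJ)/def2-SVP raises the barrier, counted from the separated molecules, by 6.5 kcal/mol; both barriers are in electronic energy in the gas phase.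

Where does the step lead? The path ends with a reaction energy that comes to -15.5 kcal/mol in electronic energy between the minima at the two ends of the path at ωB97M-V/def2-TZVP//B3LYP-D3(BJ)/def2-SVP in the gas phase. The same path carries a reaction energy that comes to -9.9 kcal/mol in electronic energy between the minima at the two ends of the path at B3LYP-D3(BJ)/def2-SVP in the gas phase. The step also has a reaction energy that comes to -20.2 kcal/mol in electronic energy between the separate, relaxed molecules of the two sides at ωB97M-V/def2-TZVP//B3LYP-D3(BJ)/def2-SVP in the gas phase. The blind forecast of -25.0 kcal/mol for the reaction energy in electronic energy between the separate, relaxed molecules of the two sides at ωB97M-V/def2-TZVP//B3LYP-D3(BJ)/def2-SVP in the gas phase came out 4.8 kcal/mol too low.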